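Look at the two reactants with me, `C=[C:8](C)[N:3](C)C` and `N[CH2:1]N`, and at the products `C=[C:8](C)[CH:1](N)N` and `C[NH:3]C`. The forecaster thought at once of a four-centre swap of sigma bonds between two closed-shell molecules. It reasoned that such a small ring of reacting atoms, with no catalyst and no polar activation, should cost a great deal of energy. The forecaster argued that a few features could soften the climb, among them the lone pair on N3, which it pictured as taking up H1 like a proton. It also expected a price for the enamine conjugation that would be given up when N3 leaves.

What did the forecaster make of the balance between the two sides? It reasoned that the bonds traded are of similar worth, so the step should come out close to thermoneutral or mildly uphill. From that the forecaster concluded that the transition state would be central.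

And the geometry? The forecaster argued that attack at the vinylic carbon from the front would require N3-C8 to be substantially stretched, because the amine should come largely free to pick up the hydrogen. It pictured H1 sitting between C1 and N3, with C1-H1 expected to be clearly elongated but not fully broken.

Before any numbers, read off what the drawn structures tell you. C1-C8 forms and H1-N3 forms. C1-H1 breaks and N3-C8 breaks. The reacting atoms make a ring of four atoms at the transition state.

The saddle point and the energies are the RGD1 data set's: electronic energies at B3LYP-D3/TZVP in the gas phase, each side as the set optimised it, each molecule on its own. The set assigned the saddle point to this reaction with a trained classifier and reports no path followed from it at a DFT level. Bond orders (Wiberg, IAO basis) and IAO charges are ours, at B3LYP-D3(BJ)/def2-SVP on the set's geometries.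

Where does the hydrogen sit? The optimised saddle point has C1-H1 measuring 1.84 Å at the transition state, and its new partner is close by, with H1-N3 measuring 1.07 Å. On that breaking bond to hydrogen: the forecast of 1.45 Å for C1-H1 was 0.39 Å too short.

Now turn to the bond between nitrogen and the vinylic carbon. In the same structure you find N3-C8 measuring 1.50 Å, and next to it C1-C8 measuring 2.61 Å. The forecast of 2.05 Å for N3-C8 was 0.55 Å too long.

How far has each bond come in bond order? For the pair around the hydrogen, C1-H1 has made 89% of its change in bond order, and H1-N3 has made 76% of its change in bond order. For the pair at C8, N3-C8 has made 21% of its change in bond order, and C1-C8 has made 20% of its change in bond order. Averaging is the next thing to ask for: the four forming and breaking bonds have made 51% of their change in bond order on average. As for the placement of the saddle point, the blind forecast that the transition state would be central holds: the transition state is central.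

That leaves the energies. Between the two sides the calculation finds a 0.3 kcal/mol reaction energy. For the way back there is a reverse barrier above the separate products that comes to 74.4 kcal/mol. How high is the forward climb? The computed answer is a 74.7 kcal/mol barrier above the separate reactants. Set against this number, the blind forecast of 88.0 kcal/mol for the barrier was 13.3 kcal/mol too high.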